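Let us start with what sits on the reacting atoms in the drawing on the board, `CC(=O)/[CH:1]=[N+:6](\C)[CH2-:2].C/[CH:4]=[CH:7]/C=O>>CC(=O)[C@H:1]1[N:6](C)[CH2:2][C@H:7](C=O)[C@H:4]1C`. C1 carries an acetyl group and is joined to N6 by a double bond, N6 carries a methyl group and the formal positive charge, and C2 is a bare methylene end with the formal negative charge. On the other molecule, C7 carries the formyl group, C4 carries a methyl group, and the two share a carbon-carbon double bond.

The step drawn here, read from left to right, is a 1,3-dipolar cycloaddition of an azomethine ylide to an alkene. Partner A is `[CH2-:2]/[N+:6](C)=[CH:1]/C(C)=O`, which bears C1, C2 and N6, and partner B is `C/[CH:4]=[CH:7]/C=O`, which bears C4 and C7. We have to make two new bonds, C1-C4 and C2-C7, and C4-C7 drops to a single bond, as does C1-N6. The drawn product has a five-membered ring holding one nitrogen.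

Before we look at any number, let us hear what the structures suggested. From the structures the forecaster expected the bare methylene carbon C2 to be the most nucleophilic point of the dipole, which is probably mistaken: in an acyl-stabilised ylide that point is usually the enolate-like carbon, here C1. In taking its view, the forecaster reasoned that the acetyl group would draw charge onto oxygen and make C1 a weaker nucleophile. It argued that the methyl group on C4 would slow the approach of C1. C2-C7 should then lead clearly, because it would join the supposed best donor carbon to a partner that the forecaster took to be unencumbered, though C7 in fact carries the formyl group. The forecaster expected C2-C7 to be short and C1-C4 to be long at the transition state. It thought that the acetyl group would stabilise the dipole and that the methyl group would deactivate C4. Having taken C2 for the nucleophilic end, it reasoned that this pairing of the ends would run against the polarity of the partners, though the pairing probably matches that polarity. The forecaster concluded that the separated molecules would have a real barrier to climb.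

Now we go to the saddle point, the exo one, which has a single imaginary frequency of 277i cm-1. Across the ring being built we find C1-C4 at 2.15 Å and C2-C7 at 2.55 Å at the transition state. For the C1-C4 distance, the forecast of 2.50 Å for C1-C4 proved 0.35 Å too long. The forecast of 2.15 Å for C2-C7 proved 0.40 Å too short.

How far has each bond come? We need a convention first: bond orders are Wiberg bond orders in the IAO basis and charges are IAO charges, at B3LYP-D3(BJ)/def2-SVP. C1-C4 has covered 42% of the way to its product bond order at the transition state, and C2-C7 has covered 23% of the way to its product bond order. The saddle point also has a bond order of 1.41 for C4-C7 and a bond order of 1.44 for C2-N6. Along the path C1-C4 changes before C2-C7. The blind forecast that C2-C7 would be further along than C1-C4 at the transition state does not hold: at the transition state, C2-C7 is less advanced than C1-C4. Looking along the whole path, along the path the bonds change in one stage, and the transition state is early.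

Which partner gives up charge on the way there? Partner A has given up 0.24 e of charge at the transition state, and partner B has taken up 0.24 e of charge at the transition state. Among the frontier orbitals, the gap from the HOMO of partner B to the LUMO of partner A at B3LYP-D3(BJ)/def2-SVP, 5.5 eV, is larger than the gap from the HOMO of partner A to the LUMO of partner B at B3LYP-D3(BJ)/def2-SVP, 3.4 eV.

Only now do we ask how high the step is. Energies are given in electronic energy at ωB97M-V/def2-TZVP//B3LYP-D3(BJ)/def2-SVP in the gas phase and a barrier is counted from the separated molecules, unless something else is named. The calculation gives a barrier of -1.7 kcal/mol in electronic energy above the separated molecules at ωB97M-V/def2-TZVP//B3LYP-D3(BJ)/def2-SVP in the gas phase. Beside it stands a barrier of 5.5 kcal/mol in electronic energy above the complex of the two partners at ωB97M-V/def2-TZVP//B3LYP-D3(BJ)/def2-SVP in the gas phase. Counted from the separated molecules this barrier is negative: the two first bind to a complex 7.2 kcal/mol below them, and the saddle point still lies below where they started. The blind forecast of 11.0 kcal/mol for the barrier in electronic energy above the separated molecules at ωB97M-V/def2-TZVP//B3LYP-D3(BJ)/def2-SVP in the gas phase proved 12.7 kcal/mol too high.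

Where does the step end? For the closed ring we arrive at a reaction energy that comes to -55.3 kcal/mol in electronic energy between the separate, relaxed molecules of the two sides at ωB97M-V/def2-TZVP//B3LYP-D3(BJ)/def2-SVP in the gas phase.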